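What do the drawn structures show? Both members, `O=[C:5](O)[CH2:6][C:8](C(O)O)=[O:1]` and `O=[C:5](O)[CH2:6][C:8](O)=[O:1]`, carry a carboxyl group at C5 on the methylene carbon C6, which is bonded to the carbonyl carbon C8 with its oxygen O1. In the products, `O=[C:5](O)[O:1][C:8](C(O)O)=[CH2:6]` and `O=[C:5](O)[O:1][C:8](O)=[CH2:6]`, the carboxyl carbon sits on O1. C5-O1 forms and C6-C5 breaks. C6-C8 rises to a double bond and C8-O1 drops to a single bond. The four reacting atoms make up a ring of four at the transition state.

What is changed, and where? Only the group on C8: a dihydroxymethyl group in one member, a hydroxy group in the other. C8 itself takes part in neither the forming nor the breaking bond. It is the neighbour of both O1 and C6.

What would one expect from that? The forecaster reasoned that a hydroxy group directly on C8 would stabilise the reactant and would leave O1 a poorer nucleophile toward C5. It reasoned that the product of the hydroxy member would forfeit that stabilisation, and that the transition state would inherit the penalty. In the forecaster's view the dihydroxymethyl member should lack this handicap, and its two hydroxyls might lend the transition state some extra stabilisation.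

How are the energies counted? For all that comes next, unless something else is named, an energy here is an electronic energy at B3LYP-D3/TZVP in the gas phase, and a barrier is counted from the reactant as the data set optimised it on its own. The energies are the RGD1 data set's own, at B3LYP-D3/TZVP; the set assigned each saddle point to its reaction with a trained classifier and reports no path followed from any of them at a DFT level; bond orders and charges are ours, at B3LYP-D3(BJ)/def2-SVP on the data set's geometries.

What does the change do to the barrier? The calculation finds for the pair that the barrier in electronic energy at B3LYP-D3/TZVP in the gas phase (above the reactant as the data set optimised it on its own) of the hydroxy member and that of the dihydroxymethyl member lie 0.6 kcal/mol apart, which counts as about the same. On the two barriers side by side: the blind forecast that the dihydroxymethyl member would have the lower barrier does not hold: the barrier in electronic energy at B3LYP-D3/TZVP in the gas phase (above the reactant as the data set optimised it on its own) for the dihydroxymethyl member, 68.5 kcal/mol, and that for the hydroxy member, 69.1 kcal/mol, are about the same.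

What do the two transition states look like? The group stands next to O1. The bond to ask about is then C5-O1, and the calculation finds that C5-O1 at the transition state of the hydroxy member, 1.64 Å, is shorter than that bond at the transition state of the dihydroxymethyl member, 1.69 Å. For anything on how far bonds have changed, bond orders are Wiberg bond orders in the IAO basis, at B3LYP-D3(BJ)/def2-SVP on the data set's geometries. On the remaining features, the two members are about the same in the C6-C5 distance, the mean share of their change in bond order that the two forming and breaking bonds have made and the synchronicity, all at the transition state. On position, the transition state is central in both members.

What separates the product side from the reactant side? According to the calculation, the reaction energy in electronic energy at B3LYP-D3/TZVP in the gas phase (between the molecules of the two sides, each as the data set optimised it on its own) for the dihydroxymethyl member, 10.9 kcal/mol, is lower than that for the hydroxy member, 25.5 kcal/mol.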